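`C[C:3](C)=[CH:1]O.[H]/N=[C:8](/C)[NH2:7]`

What do the drawn structures show? In both members the amidine `[H]/N=[C:8](/C)[NH2:7]` meets an alkene. C8 of the amidine bears a methyl group, the imine nitrogen and the amino nitrogen N7. C3 of the alkene bears two methyl groups. The alkene's other carbon, C1, is where the two members differ: in the hydroxy member `CC(C)=CO` it bears a hydroxy group, in the hydrogen member `C=C(C)C` a hydrogen atom in that place.

Which bonds change? The hydroxy member reads `C[C:3](C)=[CH:1]O.[H]/N=[C:8](/C)[NH2:7]>>[H]/N=[C:8](/C)[CH:1](O)[C:3](C)(C)[NH2:7]`, and the hydrogen member has the same list. C8-C1 forms, N7-C3 forms and C8-N7 breaks, while C3-C1 drops to a single bond. The reacting atoms make a ring of four atoms at the transition state. The varied group sits directly on C1, an atom that receives a new bond.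

What would one expect from the structures alone? The forecaster reasoned that oxygen on C1 would polarise the double bond. It thought that this alone could be awkward for bonding C1 to the imine carbon. The forecaster judged another effect to be the weightier one: the double bond of the hydroxy alkene should be weaker and should distort with less effort. The forecaster also pictured the developing charges of the ring spread over oxygen as well as carbon. It thought that the hydroxy hydrogen might lean toward the imine nitrogen and orient the partners. The forecaster expected the hydroxy member to have the lower barrier, by a margin it guessed to be small.

How are the energies counted? For this text, what follows is electronic energy at B3LYP-D3/TZVP in the gas phase wherever nothing else is named, with each barrier counted from the separate reactants, each as the data set optimised it on its own. The energies are the RGD1 data set's own, at B3LYP-D3/TZVP; the set assigned each saddle point to its reaction with a trained classifier and reports no path followed from any of them at a DFT level; bond orders and charges are ours, at B3LYP-D3(BJ)/def2-SVP on the data set's geometries.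

Which member has which barrier? The blind forecast that the hydroxy member would have the lower barrier holds: the barrier in electronic energy at B3LYP-D3/TZVP in the gas phase (above the separate reactants, each as the data set optimised it on its own) for the hydrogen member, 62.4 kcal/mol, is higher than that for the hydroxy member, 54.9 kcal/mol.

How wide is the gap? In the calculation, the barrier in electronic energy at B3LYP-D3/TZVP in the gas phase (above the separate reactants, each as the data set optimised it on its own) of the hydroxy member lies 7.5 kcal/mol below that of the hydrogen member. On its size: the blind forecast of 3.0 kcal/mol for the gap by which the hydroxy member would lie below the other, both barriers taken in electronic energy at B3LYP-D3/TZVP in the gas phase (above the separate reactants, each as the data set optimised it on its own), came out 4.5 kcal/mol too small.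

What does each saddle point look like? As a convention, bond orders are Wiberg bond orders in the IAO basis and charges are IAO charges, at B3LYP-D3(BJ)/def2-SVP on the data set's geometries. The bond at the varied carbon is C8-C1. At the transition state of the hydroxy member, C8-C1 is further along than C8-N7, and at the transition state of the hydroxy member, C8-C1 is further along than N7-C3. At the transition state of the hydrogen member, C8-C1 is further along than C8-N7.

Where on the scale between the two sides does the saddle point stand? The transition state is central in both members.

What is shared? The two members are about the same in the mean share of their change in bond order that the three forming and breaking bonds have made, the charge on N7 and the charge on C3, all at the transition state.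

What differs at the varied carbon? The charge on C1 at the transition state of the hydrogen member, -0.38 e, is more negative than that at the transition state of the hydroxy member, 0.00 e. Its new partner appears as C8 with a charge of 0.25 e at the transition state of the hydroxy member and as C8 with a charge of 0.27 e at the transition state of the hydrogen member.

How evenly do the bonds change? The synchronicity at the transition state of the hydroxy member, 0.75, is smaller than that at the transition state of the hydrogen member, 0.83.

What are the reaction energies? The optimised structures give a reaction energy for the hydroxy member of -10.5 kcal/mol in electronic energy at B3LYP-D3/TZVP in the gas phase (between the molecules of the two sides, each as the data set optimised it on its own). For the other alkene they give a reaction energy for the hydrogen member of -9.5 kcal/mol in electronic energy at B3LYP-D3/TZVP in the gas phase (between the molecules of the two sides, each as the data set optimised it on its own).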